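`CS[C:8]1=[CH:10][C@H:11]2[C:9](C(F)(F)F)=[CH:1][C@@H:3]1[C:2](=O)[O:6]2>>O=[C:2]=[O:6].CS[c:8]1[cH:3][cH:1][c:9](C(F)(F)F)[cH:11][cH:10]1`

`CS[C:8]1=[CH:10][C@@H:11]2[C:9](c3ccccc3)=[CH:1][C@H:3]1[C:2](=O)[O:6]2>>O=[C:2]=[O:6].CS[c:8]1[cH:3][cH:1][c:9](-c2ccccc2)[cH:11][cH:10]1`

Taken from left to right as drawn, the one reaction is a retro-Diels-Alder loss of carbon dioxide from the bicyclic adduct of a 2-pyrone and an alkyne and so is the other.

Single change between the two: the trifluoromethyl member carries a trifluoromethyl group on C9, and the phenyl member carries a phenyl group there.

Left-hand side of each: one bridged bicycle. The bridgeheads are C3 and C11, joined through C8 and C10, through C1 and C9, and through the carbonyl carbon C2 and O6. C8 carries a methylthio group. Right-hand side of each: two molecules, carbon dioxide from C2 and O6, and a benzene ring made of C3, C8, C10, C11, C9 and C1.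

Bond changes, the same in both members: C3-C2 breaks and C11-O6 breaks. No bond on the right joins two atoms that were unjoined on the left. O6-C2 rises to a double bond. C3-C1, C3-C8, C9-C11 and C11-C10, single on the left, gain double-bond character as bonds of the benzene ring. C1-C9 and C8-C10, drawn double on the left, are ring bonds of that same benzene ring on the right.

Where the changed group sits: on the left, on C9, one end of the C1-C9 double bond, and next to C11, an atom of the broken C11-O6 bond. On the right, on the ring carbon C9, between C1 and C11 and across the ring from C8.

Two reaction energies within 1.0 kcal/mol of each other are too close to call; otherwise the more negative one is named as the lower; reactants and products keep the structures optimised at B3LYP-D3(BJ)/def2-SVP, where their harmonic frequencies are computed as well; neither the level nor the medium changes: each number is a reaction energy at B3LYP-D3(BJ)/def2-SVP in the gas phase; both reaction energies are defined alike: the difference between the separate, relaxed molecules of the two sides, with the left-hand side subtracted; in the zero-point-corrected energy each molecule's electronic energy is raised by the zero-point energy of its harmonic vibrations.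

In electronic energy, -48.0 kcal/mol is computed as the reaction energy of the trifluoromethyl member, -45.7 kcal/mol as that of the phenyl member; the difference comes to 2.3 kcal/mol, and the lower value belongs to the trifluoromethyl member.

Taken in the zero-point-corrected energy, the reaction energy is -50.2 kcal/mol in the trifluoromethyl member's case and -47.8 kcal/mol in the phenyl member's: a difference of 2.4 kcal/mol, and the trifluoromethyl member lies lower.

The difference, the phenyl member's reaction energy less the trifluoromethyl member's, is what a formal exchange would cost or give: the phenyl member's reaction forwards together with the trifluoromethyl member's backwards.

From electronic energy to the zero-point-corrected energy, -2.2 kcal/mol is the shift of the trifluoromethyl member's reaction energy and -2.1 kcal/mol that of the phenyl member's; the difference between the two changes by 0.1 kcal/mol, from +2.3 kcal/mol to +2.4 kcal/mol.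

The count for this class covers 326 pairs built from 245 reactions: a reaction energy shifts by 1.8 kcal/mol in the median, a difference by 0.1 kcal/mol (sizes only); eight in ten differences change by 0.2 kcal/mol at most; 247 pairs can be ranked in electronic energy, and in the zero-point-corrected energy the ranking is unchanged in 240, reversed in none and lost, as too close, in 7; this pair is part of that count.

If the pair is a new one of this class, the difference in electronic energy is kept as the estimate in the zero-point-corrected energy, with 0.2 kcal/mol either way covering eight cases out of ten; of the 247 ranked pairs the ranking survives in 240; single reaction energies are shifted at least twice as much, 1.8 kcal/mol against 0.1 kcal/mol in the median; agreement between the two settings is counted; the accuracy of the harmonic treatment is a separate matter.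

Held against that rule, this pair's difference changes by 0.1 kcal/mol, within the rule's 0.2 kcal/mol; the trifluoromethyl member stays the lower member, in electronic energy and in the zero-point-corrected energy.

How often such an estimate holds was counted on some computed cases of the class; for further cases it may hold less often.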